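One drawing is all there is to go on at the start: `O=[C:6]1[O:3][C@@H:10]2[CH:11]=[CH:5][C@@:8]1(C(F)(F)F)[C:4](CO)=[CH:1]2>>O=[C:6]=[O:3].OC[c:4]1[c:8](C(F)(F)F)[cH:5][cH:11][cH:10][cH:1]1`. The forecaster thought at once of a lactone bridge that would leave as carbon dioxide and of a ring that would become a benzene.

A sceptic asks what the drawing itself fixes. C6 is the carbonyl carbon of the bridge, joined to O3 and to C8. O3 is joined in turn to C10. C8 bears the trifluoromethyl group, and its neighbour C4 bears the hydroxymethyl group. C8-C6 and C10-O3 are the two bonds that break, and the ring of C8, C5, C11, C10, C1 and C4 stays. The step drawn here, read from left to right, is a retro-Diels-Alder loss of carbon dioxide from the bicyclic adduct of a 2-pyrone and an alkyne.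

How far should C8-C6 and C10-O3 have stretched at the saddle point, and how high should it lie? The forecaster reasoned that a benzene ring plus carbon dioxide would make a very large driving force. It concluded that the transition state should be early, with both breaking bonds only moderately stretched. The trifluoromethyl group on C8 was thought to weaken C8-C6 slightly. So the forecaster expected C8-C6 to be the more stretched of the two and C10-O3 to be somewhat less so. For the climb, the forecaster reasoned that the benzene ring would already be developing at the transition state. It expected a barrier below what a step without that help would need.

Now the calculation, and first the terms on which its energies are to be read: what follows is electronic energy at ωB97M-V/def2-TZVP on geometries from B3LYP-D3(BJ)/def2-SVP in the gas phase wherever nothing else is named, with each barrier counted from the minimum at the reactant end of the path. Is there one saddle point to speak of? The optimised structure has a single imaginary frequency of 573i cm-1, and the path runs in one stage. What separates the two ends of that path? The calculation has a reaction energy of -48.8 kcal/mol in electronic energy between the minima at the two ends of the path at ωB97M-V/def2-TZVP//B3LYP-D3(BJ)/def2-SVP in the gas phase. And how high is the top of the path? The answer is a barrier in electronic energy above the minimum at the reactant end of the path at ωB97M-V/def2-TZVP//B3LYP-D3(BJ)/def2-SVP in the gas phase that comes to 18.7 kcal/mol. The blind forecast of 27.0 kcal/mol for the barrier in electronic energy above the minimum at the reactant end of the path at ωB97M-V/def2-TZVP//B3LYP-D3(BJ)/def2-SVP in the gas phase lies 8.3 kcal/mol over the calculated value.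

The next thing to pin down is the stretch of each breaking bond, one at a time. The optimised structures have C8-C6 measuring 1.57 Å at the reactant end of the path, then C8-C6 measuring 1.79 Å at the transition state. The forecast of 2.20 Å for C8-C6 is 0.41 Å longer than the calculated value. The bond on the oxygen side of the bridge comes next. Here the geometry runs through C10-O3 measuring 1.47 Å at the reactant end of the path, then C10-O3 measuring 1.91 Å at the transition state. The forecast of 2.00 Å for C10-O3 is 0.09 Å longer than the calculated value and counts as a hit.

Lengths alone leave open how much bonding remains, so the bond orders have to be consulted. Bond orders are Wiberg bond orders in the IAO basis and charges are IAO charges, at B3LYP-D3(BJ)/def2-SVP. The saddle point carries a bond order of 0.61 for C8-C6 at the transition state and a bond order of 0.45 for C10-O3. What of the atoms that stay behind in the ring? The two drawn ring double bonds carry a bond order of 1.73 for C5-C11 and a bond order of 1.67 for C4-C1. The ring bonds at C8 carry a bond order of 1.08 for C8-C5 and a bond order of 1.07 for C8-C4. Those at C10 carry a bond order of 1.15 for C11-C10 and a bond order of 1.17 for C10-C1. The departing bridge has a bond order of 1.42 for O3-C6.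

Which motion carries the structure across the saddle point? Of the stretching of the two breaking bonds in the imaginary mode, C8-C6 makes up 46%. How far has each bond come on the scale of its whole change? C8-C6 stands at 30% of its change in bond order at the transition state. C10-O3 stands at 49% of its change in bond order. C10-O3 is further along than C8-C6 at the transition state. The forecaster's guess that C8-C6 would be the more stretched of the two does not hold. On average the two breaking bonds stand at 40% of their change in bond order at the transition state. On the look of the saddle point, the blind forecast that the transition state would be early holds: the saddle point is early.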